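In `C[N:4]([SiH3:2])[C:5](C1CCCC1)=[O:7]>>C/[N:4]=[C:5](\C1CCCC1)[O:7][SiH3:2]`, which bonds have to be made and broken, and what is each molecule of the step?

The step drawn here, read from left to right, is a 1,3-shift of a silyl group from nitrogen to oxygen.

Si2-O7 has to be made and Si2-N4 has to be broken. The molecule on the left is an amide of cyclopentanecarboxylic acid. Its nitrogen N4 carries three single bonds: one to a methyl group, one to C5, and one to Si2, the silicon of a silyl group with three hydrogens. C5 is the carbonyl carbon, double-bonded to O7 and attached to one carbon of the five-membered ring. O7 has C5 as its sole neighbour on this side. The molecule on the right is a silyl imidate. Here N4-C5 rises to a double bond, and N4 has two neighbours, C5 and the methyl carbon. C5-O7 drops to a single bond, and O7 has two neighbours, C5 and Si2. The silicon Si2 now carries O7 and its three hydrogens. No atom on either side bears a formal charge.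

A reaction energy is the difference between the reactant and the product, each at its lowest located minimum; one set of geometries, optimised at B3LYP-D3(BJ)/def2-SVP, serves both levels; the comparison is of electronic energies in the gas phase. The reaction energy of this step is 4.6 kcal/mol at B3LYP/def2-SVP, 5.9 kcal/mol at B3LYP-D3(BJ)/def2-SVP: the reaction energy shifts by +1.3 kcal/mol. Within the class, over 198 counted steps, the shift has its median at +1.9 kcal/mol; +1.0 kcal/mol to +3.6 kcal/mol holds eight of ten; among those counted, this step lies inside that span. For a further step in this class, the estimate of the reaction energy at B3LYP-D3(BJ)/def2-SVP is the value at B3LYP/def2-SVP plus 1.9 kcal/mol; 1.7 kcal/mol is the margin, as far as that span reaches from the median; it is the shift's spread that the margin measures: how near either level comes to the true value is another matter. Applied to this step, the rule turns 4.6 kcal/mol into 6.5 kcal/mol (plus 1.9 kcal/mol); at B3LYP-D3(BJ)/def2-SVP the calculation gives 5.9 kcal/mol; the difference, 0.6 kcal/mol, is inside the margin.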